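Which bonds have to be made and broken in `C[C:10]1=[CH:13][CH2:7][CH2:12][CH:4]=[C:5]1c1ccco1.Cl[C:11]#[CH:8]>>C[c:10]1[cH:13][cH:7][cH:12][cH:4][c:5]1-c1ccco1.Cl[CH:11]=[CH2:8]`?

The step drawn here, read from left to right, is a transfer of two hydrogens from a cyclohexadiene to an alkyne, drawn as one step.

The bonds that break are H7-C7 and C12-H12, and the bonds that form are H7-C8 and H12-C11. The two breaking bonds lie in one molecule, the two forming bonds in the other.

Which molecule gives up the hydrogens? It is `C[C:10]1=[CH:13][CH2:7][CH2:12][CH:4]=[C:5]1c1ccco1`, a six-membered carbon ring that runs C10, C13, C7, C12, C4, C5 and back to C10. C10-C13 and C4-C5 are drawn as double bonds, and C10 and C5 are directly bonded. C7 and C12 are neighbouring methylene carbons with two hydrogens each: H7 is the one that leaves C7, and H12 the one that leaves C12. C10 carries a methyl group, C5 carries a furan ring through the carbon next to its oxygen, and C13 and C4 bear one hydrogen each.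

Which molecule takes them up? It is `[CH:8]#[C:11]Cl`, chloroethyne, with chlorine on C11, one hydrogen on C8, and the triple bond C8-C11 between them. H7 arrives at C8 and H12 at C11, one hydrogen on each end of that bond.

What is new in the products? In `C[c:10]1[cH:13][cH:7][cH:12][cH:4][c:5]1-c1ccco1` the six-membered ring is a benzene ring, and C7 and C12 bear one hydrogen each. C7-C12, C7-C13, C12-C4 and C5-C10 gain double-bond character. C4-C5 and C10-C13 are now ring bonds of the benzene ring and no longer plain double bonds. In `[CH2:8]=[CH:11]Cl` C8-C11 is a double bond, C8 bears two hydrogens, and C11 bears chlorine and the former H12.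

Counted from the separated molecules: electronic energies, gas phase, geometries from B3LYP-D3(BJ)/def2-SVP throughout. At B3LYP-D3(BJ)/def2-SVP this step's barrier is 22.5 kcal/mol, at B3LYP-D3(BJ)/def2-TZVP 25.9 kcal/mol: a move by +3.4 kcal/mol. The median move among 46 steps of its class computed alike is +3.8 kcal/mol; between +3.4 kcal/mol and +4.2 kcal/mol fall eight of ten moves: this step lies at the lower edge of that span. To estimate the barrier at B3LYP-D3(BJ)/def2-TZVP of a next step computed alike, take its barrier at B3LYP-D3(BJ)/def2-SVP, add the median of the class and keep 0.4 kcal/mol as allowance; eight of ten or more of the counted steps lay inside. The bare distance between this step's two barriers is 3.4 kcal/mol; the sum with the median, 26.3 kcal/mol, is 0.4 kcal/mol off, within the allowance. This step belongs to the 46 steps counted. On the same geometries the more reliable ωB97M-V/def2-TZVP gives this step a barrier of 33.3 kcal/mol.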